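Let us put the reactant on the board, `[H]/N=C(/C)[N+:7](N)([O-:3])[CH2:1]C`, and beside it the product, `[H]/N=C(/C)[N:7](N)[O:3][CH2:1]C`. We read off what is drawn. N7 carries four substituents and a formal positive charge: the amino group, the carbon of the imine unit with its methyl group, the oxide oxygen O3 with its formal negative charge, and the methylene carbon C1 of an ethyl group. O3 is bonded to N7 alone. C1 holds two hydrogens and the terminal methyl group, and it is one atom removed from O3, with N7 in the middle.

In the product the ethyl group sits on oxygen. The whole change reads `[H]/N=C(/C)[N+:7](N)([O-:3])[CH2:1]C>>[H]/N=C(/C)[N:7](N)[O:3][CH2:1]C`. C1-N7 breaks and C1-O3 forms, while the bond linking N7 and O3 is drawn single on both sides. The formal charges on N7 and O3 are gone in the product. The imine unit and the amino group are drawn unchanged, so we leave them alone and keep our eyes on the three atoms C1, N7 and O3.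

What do we want to know? How high is the barrier for moving C1 from nitrogen to oxygen? Where along the path does the transition state lie? Does the path run through in one go, or does it pause somewhere? And where do C1-O3 and C1-N7 stand at chosen points along the way?

Two conventions, so that we all mean the same thing. For energies: unless something else is named, an energy here is an electronic energy at B3LYP-D3(BJ)/def2-SVP in the gas phase, and a barrier is counted from the minimum at the reactant end of the path. For bonding, the bond orders are of Wiberg's kind, in the IAO basis.

We begin with the overall form of the path: the path runs in one stage. Then the location of the top, where the transition state comes at 34% of the stretch of the path in which the bonds change. As for its character, judged by how far the bond changes have come, the transition state is central.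

Now the height. For the migration of C1 the calculation finds a barrier of 57.3 kcal/mol in electronic energy above the minimum at the reactant end of the path at B3LYP-D3(BJ)/def2-SVP in the gas phase. A single-point energy on the same geometries yields a barrier of 57.9 kcal/mol in electronic energy above the minimum at the reactant end of the path at ωB97M-V/def2-TZVP//B3LYP-D3(BJ)/def2-SVP in the gas phase.

On the two bonds themselves we have one marker each. C1-N7 reaches half of its change at 33% of the stretch of the path in which the bonds change. C1-O3 reaches half of its change at 45% of that stretch.

Let us now stop at a point beyond the top and look at how C1 is held by its two neighbours, nitrogen on one side and oxygen on the other. 47% into the stretch of the path in which the bonds change, the electronic energy at B3LYP-D3(BJ)/def2-SVP in the gas phase stands at 54.7 kcal/mol above the minimum at the reactant end of the path; C1-O3 is 1.89 Å long (bond order 0.53), C1-N7 is 1.91 Å long (0.28).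

What remains to look at is the product end of the stretch. There we ask what distance separates C1 from N7, what the new contact to O3 looks like, and where the energy stands relative to our zero. 98% into that stretch the energy stands at 18.6 kcal/mol; C1-O3 is 1.64 Å long (bond order 0.87), C1-N7 is 2.07 Å long (0.03).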